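How high is the barrier of this step, and what can I carry over to a further step of its class?

Let us take it slowly, starting from the drawing: `c1coc(-c2ccc[n:8]c2)c1.C[C:1](=[O:7])[O:6][OH:3]>>c1coc(-c2ccc[n+:8]([O-:3])c2)c1.C[C:1]([OH:7])=[O:6]`.

The step drawn here, read from left to right, is an oxidation of a pyridine at nitrogen to its N-oxide by a peracid.

Look at the reacting atoms and what sits on them. N8 is the ring nitrogen of the pyridine, and both of its neighbours are ring carbons that bear hydrogen. The furan substituent stands on the ring carbon beyond one of those neighbours, and it is attached through the furan carbon next to the furan oxygen. The pyridine is a six-membered ring and the furan a five-membered ring with one oxygen.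

The peracid is peracetic acid. A methyl group stands on C1, C1 carries O7 as its carbonyl oxygen, and C1 is also bonded to O6. O6 is joined to O3, and O3 bears H3.

Now follow the bonds. N8-O3 forms and O3-O6 breaks, which means that O3 passes from O6 to N8. O3-H3 breaks and H3-O7 forms, and H3 passes from O3 to O7. C1-O7 drops to a single bond, and O6-C1 rises to a double bond. In the drawn product, N8 carries a formal positive charge and O3 a formal negative charge. The second product is acetic acid.

Each barrier stands above the separated molecules; a solvent model enters by single points alone, on the geometries optimised in the gas phase; the level is B3LYP-D3(BJ)/def2-SVP throughout, and the kind of energy is electronic.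

The barrier of this step is 8.1 kcal/mol in a conductor-like polarizable continuum model of acetonitrile, 9.4 kcal/mol in the SMD (solvation model based on density) continuum model of acetonitrile, and the shift is +1.3 kcal/mol.

Looking at all 55 counted steps of this class, this change of model moves the barrier by +1.4 kcal/mol in the median; +0.9 kcal/mol to +1.7 kcal/mol covers eight of ten steps; this step is one of the counted; it lies within that span.

Should a further step of the class come up, add 1.4 kcal/mol to its barrier in the conductor-like model of acetonitrile to estimate the one in the SMD model of acetonitrile; the margin on that is 0.5 kcal/mol, the farthest that the span runs from its median; no error of a continuum model is in that margin, only the spread of the shift.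

Carried out on this step, the rule gives 8.1 kcal/mol plus 1.4 kcal/mol, that is 9.5 kcal/mol; in the SMD model of acetonitrile the calculation finds 9.4 kcal/mol, so that 0.1 kcal/mol lies between the two, inside the margin; without the 1.4 kcal/mol of the rule the gap is 1.3 kcal/mol.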